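In `C[C:3]([CH3:9])=[C:6](C)[N-:8][N+:4]#[C:1]C1CC1>>C[C:3](=[CH2:9])/[C:6](C)=[N:8]\[N:4]=[CH:1]\C1CC1` one bond has to break, H9-C9, and one has to form, H9-C1. The step drawn here, read from left to right, is a [1,6] shift of hydrogen from a methyl group, cis to the dipole on the far carbon of the vinyl group, to the nitrile carbon of an N-vinyl nitrile imine, giving an azine. This shift is one of two rival steps of this nitrile imine, and this calculation does not show it to beat the other, ring closure to a 4H-pyrazole.

Now read the drawing. C9 is a methyl carbon on C3, and C3 is double-bonded to C6, which carries a methyl group of its own and N8. N8 holds the negative formal charge and is joined to N4, which holds the positive one. N4 is triple-bonded to C1, and C1 carries the cyclopropyl group. On the right-hand side, C9-C3 rises to a double bond, C6-N8 rises to a double bond and C3-C6 drops to a single bond, while the triple N4-C1 is drawn double.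

That leaves some plain questions. Where does H9 stand between C9 and C1 at the saddle point? Which of its two bonds has come further? Do the bonds of the chain move with it? Does the hydrogen carry a charge of its own across?

The optimised saddle point shows lengths of 1.39 Å for H9-C1 and 1.33 Å for H9-C9 at the transition state. The two ends of the path carry H9-C9 measuring 1.11 Å at the reactant end of the path and H9-C1 measuring 1.10 Å at the product end of the path. To judge how far each bond has come, note that the charges are IAO charges and the bond orders are of Wiberg's kind, in the IAO basis, at B3LYP-D3(BJ)/def2-SVP. H9-C9 stands at 46% of its change in bond order at the transition state, and H9-C1 stands at 44% of its change in bond order. So at the transition state, H9-C9 and H9-C1 are about equally far along.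

Along the chain, the same structure has C9-C3 with a bond order of 1.27 at the transition state, C6-N8 with a bond order of 1.30 and C3-C6 with a bond order of 1.45. The migrating hydrogen has a charge of 0.13 e on H9 at the reactant end of the path, set beside a charge of 0.12 e on H9 at the transition state.

Where does this place the saddle point between reactant and product? The saddle point is central, and the path has a single stage.

How high is the climb? Here the level is ωB97M-V/def2-TZVP//B3LYP-D3(BJ)/def2-SVP in the gas phase, energies are told in electronic energy and a barrier is measured from the minimum at the reactant end of the path, save where something else is named. The calculation gives a barrier of 22.0 kcal/mol at ωB97M-V/def2-TZVP//B3LYP-D3(BJ)/def2-SVP in the gas phase, in electronic energy, above the minimum at the reactant end of the path.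

And where does the step end? The azine lies at a reaction energy of -29.9 kcal/mol at ωB97M-V/def2-TZVP//B3LYP-D3(BJ)/def2-SVP in the gas phase, in electronic energy, between the minima at the two ends of the path.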